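Notes on one step, drawn as `C/[C:8](C(=O)O)=[C:9](/[OH:5])[C:1](N)=O>>[H]/[O+:5]=[C-:9]\[C:8](C)(C(=O)O)[C:1](N)=O`. The reactant is an open-chain enol built on the carbon-carbon double bond between C8 and C9. C9 carries the hydroxyl group, with O5 as its oxygen, and also the carbon C1 of a primary amide group. C8 carries a methyl group and a carboxylic acid group, so all four positions on the double bond are taken by groups other than hydrogen. What changes in this step is this: a carbon-carbon bond forms, a carbon-carbon bond breaks, a carbon-oxygen single bond becomes a double bond and a carbon-carbon double bond becomes a single bond; the class of this step holds steps that start from one molecule, taken from a public data set and computed anew, that share one pattern of such changes with it. Of a structure only the changing bonds, and which of them have an atom in common, decide on membership; 10 non-hydrogen atoms is the largest member's size.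

Now the bonds, all of them between labelled atoms. C1-C8 forms and C9-C1 breaks, so the amide carbon C1 changes partner, from one carbon of the old double bond to the other. In the same step C9-C8 drops to a single bond and C9-O5 rises to a double bond. At the saddle point C1, C8 and C9 form a ring of three atoms, and O5 lies outside that ring. What is new in the product sits at three atoms. C8 is a quaternary carbon with four carbon neighbours: the methyl carbon, the acid carbon, C1 and C9, and the amide and acid groups now share it. C9 has two neighbours, C8 and O5, and bears a formal negative charge. O5 bears a formal positive charge, and the molecule as a whole stays neutral.

Counted from the minimum at the reactant end of the path: electronic energies, gas phase, geometries from B3LYP-D3(BJ)/def2-SVP throughout. This step's barrier is 80.1 kcal/mol at B3LYP/def2-SVP and 78.9 kcal/mol at B3LYP-D3(BJ)/def2-SVP: it moves by -1.2 kcal/mol. For that change the class's median is -0.4 kcal/mol over 73 steps computed alike; eight of ten lie between -0.9 kcal/mol and +0.3 kcal/mol; this step lies under the lower end of that span. In the median the class hardly moves, by -0.4 kcal/mol: what matters is the allowance; what carries over to a next step computed alike is the barrier at B3LYP/def2-SVP plus the class's median, with an allowance of 0.7 kcal/mol, as an estimate of the barrier at B3LYP-D3(BJ)/def2-SVP: of the steps counted, eight of ten or more bear that out. Taken as it is, this step's barrier at B3LYP/def2-SVP misses the one at B3LYP-D3(BJ)/def2-SVP by 1.2 kcal/mol; adding the median gives 79.7 kcal/mol and leaves 0.8 kcal/mol: outside the allowance. This step is itself among the 73 steps counted.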